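How high is the barrier when an amine nitrogen attacks an alkyne held by gold? The step is drawn here. `[Au+:7]<-1(<-[C:1](C)#[C:4]1c1cccc(c1[NH2:3])C(N/N=C/c1ccc2c([n+]([O-])on2)c1)=[O:6])<-[P:2](c1ccccc1)(C)C>>[Au:7]([C:4]1=[C:1](C)[NH2+:3]c2c1cccc2C(N/N=C/c1ccc2c([n+](on2)[O-])c1)=[O:6])<-[P:2](C)(C)c1ccccc1`. What happens here is the attack of an ortho heteroatom on an aryl alkyne bound to gold. Au7 holds the alkyne C1-C4 side-on, and C1 carries a methyl group. The arene bears C4 and N3 on neighbouring carbons, with an acyl hydrazone on the next carbon beyond N3, and O6 is its carbonyl oxygen. At the start Au7 carries dimethylphenylphosphine. Both energies and geometries are those of a neural network potential named OrbMol v2. The complex is a singly charged cation, computed without a counterion. By the drawing, C1-N3 forms while Au7-C1 breaks.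

The forecaster had the drawing, the kind of step, the method and a note on the starting form, and no number. The forecaster took this cationic gold fragment, with its strongly donating phosphine, for only a moderate activator, and reasoned that the metal had to slip from C1 toward C4 to end as a vinyl gold. C1, with its methyl group, seemed the better site for positive charge, probably wrongly, since the amino-substituted arene should stabilise that charge better at C4, and on that premise the forecaster took the alkyne to be already polarised in favour of the attack. N3 looked like a weak nucleophile, its lone pair delocalised into the arene and drained further by the acyl hydrazone, although its hydrogen bond to O6 was thought to strengthen as N3 gained positive charge. The five-membered closure, with the alkyne inside the ring, forced a bent approach, and the forecaster settled on a moderate barrier. The forecaster noted that no proton was lost in the product and no ring aromaticity was gained, but judged that the new carbon-nitrogen and gold-carbon sigma bonds offset the spent lone pair, and expected mild exothermicity. The forecaster pictured the top of the barrier as early to middling, with the new bond far from complete and Au7-C1 already well stretched.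

OrbMol v2 approximates ωB97M-V/def2-TZVPD, and a small network taught at that level on like steps corrected its electronic energies. Zero-point energy is left out of the electronic energies. The measure is gas-phase electronic energy, from the first minimum. The step has an activation barrier of 13.9 kcal/mol. The barrier belongs to one starting conformer. The guess for the barrier, 14.0 kcal/mol, came out 0.1 kcal/mol too high. Counted from the start, the final form is 11.7 kcal/mol lower. On the end minus the start the forecaster named -5.0 kcal/mol, which is 6.7 kcal/mol too high. The final form faces a barrier of 25.6 kcal/mol for the way back. The remaining steps of the cycle were not computed. The geometry tells the rest. C1-N3 runs from 2.31 Å at the top of the barrier to 1.50 Å in the final form. On C1-N3 at the transition state the forecaster offered 2.02 Å, which is 0.29 Å too short. In the starting form Au7-C1 is 2.29 Å, at the top of the barrier 2.71 Å, in the final form 3.07 Å. The guess of 2.80 Å for Au7-C1 at the transition state lay 0.09 Å too long. Au7-C4 is 2.11 Å at the top of the barrier, against 2.32 Å in the starting form and 2.07 Å in the final form. In the starting form C4-C1 is 1.23 Å, at the top of the barrier 1.26 Å, in the final form 1.34 Å. The angle Au7-C4-C1 runs from 73° through 104° at the top of the barrier to 127°. The angle P2-Au7-C4 is 176° at the top of the barrier and 179° in the final form. The distance H3···O6 passes from 1.9 Å through 2.0 Å at the top of the barrier to 2.2 Å. Judged by this distance, the guess that the hydrogen bond to O6 would strengthen did not hold.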